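Which bonds have to be made and broken, atom by atom, is read from the labelled reaction `C[C:5]#[N+:8][CH2-:6].CN(C)[C:4]#[N:2]>>CN(C)[C:4]1=[N:2][CH2:6][N:8]=[C:5]1C`. The step drawn here, read from left to right, is a 1,3-dipolar cycloaddition of a nitrile ylide to a nitrile. C5-C4 and C6-N2 are the two new bonds, and no pair of atoms bonded on the left is parted on the right. The left side holds two molecules. In the nitrile ylide `C[C:5]#[N+:8][CH2-:6]`, C5 bears a methyl group and is triply bonded to N8, which carries a formal positive charge; N8 is also bonded to C6, a methylene end with a formal negative charge. In the nitrile `CN(C)[C:4]#[N:2]`, C4 bears a dimethylamino group and is triply bonded to N2. The right side holds one molecule, `CN(C)[C:4]1=[N:2][CH2:6][N:8]=[C:5]1C`, a five-membered ring of C4, N2, C6, N8 and C5 with no formal charges. In it C4-N2 is a double bond, as is the bond from N8 to C5, and C6 is a methylene group between N2 and N8. The energies are electronic, in the gas phase; by reaction energy is meant the difference between the separate, relaxed molecules of the two sides; the two levels differ in how the energy is computed, not in the structures: the geometries are those of B3LYP-D3(BJ)/def2-SVP. For this step the calculation gives a reaction energy of -68.6 kcal/mol at M06-2X/def2-TZVP and of -72.6 kcal/mol at ωB97M-V/def2-TZVP: the reaction energy shifts by -4.0 kcal/mol. Over 39 counted steps of this class, the same change of level shifts the reaction energy by -3.8 kcal/mol in the median, by -4.1 kcal/mol to -3.3 kcal/mol in eight of ten; this step, one of those counted, lies inside that span. As to a further step of the class, the reaction energy at ωB97M-V/def2-TZVP is estimated as the one at M06-2X/def2-TZVP less 3.8 kcal/mol, give or take 0.5 kcal/mol, as far as that span reaches from the median; it is the shift's spread that the margin measures: how near either level comes to the true value is another matter. Applied to this step, the rule turns -68.6 kcal/mol into -72.4 kcal/mol (less 3.8 kcal/mol); the calculation at ωB97M-V/def2-TZVP has -72.6 kcal/mol, 0.2 kcal/mol away, inside the margin.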